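Bonds to make and break in `C[C:3](=[CH2:5])[NH:7][CH:8](C)[CH3:6]>>C/[C:3]([CH2:5][CH3:6])=[NH+:7]/[CH-:8]C`: C6-C5 has to form, C8-C6 has to break. In this step, as in every member of its class, a carbon-carbon bond forms, a carbon-carbon bond breaks, a carbon-nitrogen single bond becomes a double bond and a carbon-carbon double bond becomes a single bond; the members are steps that start from one molecule, all from a public data set and recomputed here. For the class it counts which bonds change and which of them share an atom, nothing else in the molecule; no member has more than 9 non-hydrogen atoms. Reactant first, for my own later use: an open-chain, uncharged enamine. C3 is the inner alkene carbon; it bears a methyl group, N7, and the methylene end C5 through the double bond. N7 is a secondary amine nitrogen with one hydrogen, bonded to C3 and to C8. C8 is the methine carbon of an isopropyl group: one hydrogen and two methyl groups, and C6 is one of those methyls. The atoms between C5 and C6 along the chain are C3, N7 and C8, so the carbon that gets the new bond at C5 starts out on the other side of the nitrogen. Across the step C3-C5 drops to a single bond. New in the product: an ethyl group on C3, made of C5 and C6, and a double bond from C3 to N7. N7 and C8, still bonded to each other, carry the two formal charges: plus on N7, which keeps its hydrogen, minus on C8, left with one hydrogen and one methyl group. B3LYP-D3(BJ)/def2-SVP for energies, geometries and harmonic frequencies alike, an ideal gas at 298.15 K and 1 atm; in this class one molecule passes through the saddle point, and barriers count from the minimum at the reactant end of the path. The Gibbs free energy of activation is the electronic barrier plus the changes in zero-point energy and thermal enthalpy, plus the entropy term, which is minus the temperature times the change in entropy. This step's barrier goes from 76.7 kcal/mol in electronic energy to 73.9 kcal/mol in free energy: by -2.8 kcal/mol. One molecule keeps its translation and nearly all its rotation: the entropy term alone comes to -0.1 kcal/mol. -2.3 kcal/mol is the median correction over 36 of the class's steps, and -3.8 kcal/mol to -0.8 kcal/mol holds four in five of them; the step told here lies inside that range. For a further step of the class: its electronic barrier less 2.3 kcal/mol, margin 1.5 kcal/mol: enough in at least four of five counted steps. Tried on this step: 76.7 kcal/mol with 2.3 kcal/mol taken off comes to 74.4 kcal/mol; the calculation gives 73.9 kcal/mol: 0.5 kcal/mol off, inside the margin.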